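`C[CH:9]=[C:8]=O.COC(OC)[CH:7]=[O:3]`

A methyl group and one hydrogen sit on C9 of the ketene, and C9 is double-bonded to C8, which carries the ketene oxygen and nothing else. On the aldehyde, C7 bears one hydrogen and a carbon with two methoxy groups on it, and O3 is the carbonyl oxygen double-bonded to C7. The reaction as drawn is `C[CH:9]=[C:8]=O.COC(OC)[CH:7]=[O:3]>>COC(OC)[C@@H:7]1[C@H:9](C)[C:8](=O)[O:3]1`.

I read a scheme like this by going round the atoms and asking what each one is bonded to at the end. C9 keeps its methyl group and its hydrogen, stays attached to C8 and takes on C7 as a new neighbour. C7 keeps its hydrogen and the carbon with the two methoxy groups, stays attached to O3 and now also holds C9. O3 ends up between C7 and C8 as the ring oxygen. C8 keeps the ketene oxygen as a carbonyl oxygen, so that carbon is now the carbonyl carbon of an ester unit. The product is a lactone whose ring has four atoms, three carbons and one oxygen.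

Nothing in the drawing breaks outright: two double bonds become single bonds, and two new single bonds join the two molecules. The two methoxy groups and the carbon that holds them take no part and simply ride along on C7, as the methyl group rides along on C9. The methyl group and the dimethoxy-bearing carbon therefore end up on neighbouring ring carbons. As drawn, C7 and C9 are both stereocentres in the product, each with four different groups on it.

What does it cost to get from the ketene and the aldehyde to this lactone?

Energies are electronic, at B3LYP-D3(BJ)/def2-SVP; the barrier is counted from the complex of the two partners; each number in a solvent rests on single points at the gas-phase geometries and is set against the gas phase; 0.5 kcal/mol or less counts as about the same. For this step the calculation gives a barrier of 26.5 kcal/mol in the gas phase. The conductor-like model lowers the barrier by 1.3 kcal/mol in acetonitrile and lowers it by 0.7 kcal/mol in toluene. SMD lowers the barrier by 1.4 kcal/mol in acetonitrile and lowers it by 0.7 kcal/mol in toluene. Which of the two continuum models is used, the conductor-like one or SMD, moves the barrier by no more than 0.5 kcal/mol for either solvent. Charges are IAO charges. The labelled atoms are C9, the carbon with the methyl group, C8, the ketene carbon bearing the oxygen, C7, the aldehyde carbon, and O3, the aldehyde oxygen: C9-C7 forms, C8-O3 forms, C9-C8 drops to a single bond and C7-O3 drops to a single bond. At the transition state the labelled atoms bear about as much charge, signs aside, as at the reactant end of the path. In every 100 steps computed alike whose labelled atoms bear about as much charge, signs aside, at the transition state, acetonitrile in the conductor-like model lowers the barrier in 51, raises it in 16 and leaves it about the same in 33: this step belongs to the 51 with the lower barrier; in SMD acetonitrile lowers this step's barrier.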